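The bonds to make and break, read from `CC(=O)OC[C@:1]1([Cl:3])[N:5]=[N:2]1>>CC(=O)OC[C:1][Cl:3].[N:5]#[N:2]`, are C1-N5 and C1-N2, both of which break, and the list of new bonds is empty. The step drawn here, read from left to right, is a loss of dinitrogen from a diazirine to a carbene. The reactant `CC(=O)OC[C:1]1([Cl:3])[N:5]=[N:2]1` is a three-membered ring of C1, N5 and N2, with a double bond drawn between N5 and N2. C1 is the ring carbon and carries two further groups: Cl3 and a methylene carbon. That methylene carbon is bonded to the single-bonded oxygen of an acetate ester. Once C1-N5 and C1-N2 have broken, the two nitrogens leave as one molecule, `[N:5]#[N:2]`, and N5-N2 rises to a triple bond. In the carbene `CC(=O)OC[C:1][Cl:3]`, C1 has two bonds, one to Cl3 and one to the methylene carbon, and it is drawn uncharged. The level is B3LYP-D3(BJ)/def2-SVP throughout, and the kind of energy is electronic; nothing was optimised in a solvent model: the gas-phase geometries are kept, and the energy in such a model is computed on them as they are; as its zero a barrier has the reactant at its lowest located minimum. This step's barrier stands at 31.8 kcal/mol in a conductor-like polarizable continuum model of acetonitrile and at 32.9 kcal/mol in the SMD (solvation model based on density) continuum model of acetonitrile, and the shift is +1.1 kcal/mol. Across the 105 steps counted in this class, eight of ten shifts lie from +0.1 kcal/mol to +1.0 kcal/mol, around a median of +0.6 kcal/mol; this step is one of the counted; it lies above that span. When a further step of the class is taken up, the barrier in the SMD model of acetonitrile is estimated as the one in the conductor-like model of acetonitrile plus 0.6 kcal/mol; that estimate has a margin of 0.5 kcal/mol, the span's greatest distance from the median; such a margin leaves each model's own error aside; the margin of this class is larger than half of its median shift (0.5 kcal/mol against 0.6 kcal/mol): in eight of ten counted steps the barrier shifts the same way, by +0.1 kcal/mol at one end and +1.0 kcal/mol at the other. On the present step 31.8 kcal/mol plus 0.6 kcal/mol comes out at 32.4 kcal/mol, while the SMD model of acetonitrile gives 32.9 kcal/mol, a distance of 0.5 kcal/mol, inside the margin; without the 0.6 kcal/mol of the rule the gap is 1.1 kcal/mol; a step past the span's end nearer the median may still be inside the margin, which goes by the longer side.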